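`Brc1ccc([CH2:8][OH:9])cc1.C[CH:5]=[O:6]>>Brc1ccc([CH:8]=[O:9])cc1.C[CH2:5][OH:6]`

`COC[CH2:8][OH:9].C[CH:5]=[O:6]>>COC[CH:8]=[O:9].C[CH2:5][OH:6]`

The two reactions shown share their class: either one, taken from left to right as drawn, is an uncatalysed transfer of two hydrogens from an alcohol to a carbonyl group.

One change separates the two structures: the group on C8 is a 4-bromophenyl ring in the 4-bromophenyl member and a methoxymethyl group in the methoxymethyl member. The rest of the drawing is common to both, so I can read the bonds once. On the left-hand side stand an alcohol, with H8 on C8 and H9 on O9, and a two-carbon aldehyde, with its carbonyl group between C5 and O6. On the right-hand side stand a new aldehyde, with its carbonyl group between C8 and O9, and ethanol, with the former H8 on C5 and the former H9 on O6. The H8-C5 and H9-O6 bonds are new on the right; the H8-C8 and O9-H9 bonds are gone. C8-O9 rises to a double bond, and C5-O6 drops to a single bond.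

On each side of the 4-bromophenyl member, a ring carbon is bonded directly to C8, an atom whose bonds change. The bromine is further off, on the ring carbon opposite that attachment. On each side of the methoxymethyl member, the group's methylene carbon is bonded directly to C8, and the ether oxygen is one atom further off.

Lower means more negative or less positive, and a lower member is named only where the two differ by more than 1.0 kcal/mol; for both members the reaction energy is taken between the separate, relaxed molecules of the two sides, right-hand side less left-hand side; the four numbers rest on the structures optimised in the gas phase; only the medium changes; the reaction energies stay electronic and at B3LYP-D3(BJ)/def2-SVP.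

Taken in the gas phase, the reaction energy is -3.2 kcal/mol in the 4-bromophenyl member's case and 5.0 kcal/mol in the methoxymethyl member's; the two differ by 8.2 kcal/mol, with the 4-bromophenyl member the lower.

In a conductor-like polarizable continuum model of toluene the reaction energy of the 4-bromophenyl member is -2.8 kcal/mol and that of the methoxymethyl member 4.3 kcal/mol; the difference comes to 7.1 kcal/mol, and the lower value belongs to the 4-bromophenyl member.

The difference, the methoxymethyl member's reaction energy less the 4-bromophenyl member's, is itself a reaction energy: that of a formal exchange, the methoxymethyl member's reaction run forwards and the 4-bromophenyl member's run backwards.

From the gas phase to the conductor-like model of toluene, +0.4 kcal/mol is the shift of the 4-bromophenyl member's reaction energy and -0.7 kcal/mol that of the methoxymethyl member's; with its sign, the difference is +8.2 kcal/mol before and +7.1 kcal/mol after the change, 1.1 kcal/mol apart.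

The count for this class covers 242 pairs built from 215 reactions: a reaction energy shifts by 0.5 kcal/mol in the median, a difference by 0.3 kcal/mol (sizes only); eight in ten differences change by 0.6 kcal/mol at most; a lower member is named in the gas phase in 153 pairs; in the conductor-like model of toluene that member stays lower in 146, gives way in none, and the call is too close in 7; this pair was itself counted.

On a further pair from this class, estimate the difference in the conductor-like model of toluene by the one in the gas phase; eight times out of ten the two lie within 0.6 kcal/mol; in 146 of the 153 ranked pairs the lower member stays the same; one reaction energy alone shifts by 0.5 kcal/mol in the median, more than the 0.3 kcal/mol of a difference but short of double; whether the continuum model is right in itself, these counts do not say.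

This pair's own difference changes by 1.1 kcal/mol between the two settings, outside the rule's 0.6 kcal/mol; the 4-bromophenyl member stays the lower member, in the gas phase and in the conductor-like model of toluene.

How often such an estimate holds was counted on some computed cases of the class; for further cases it may hold less often.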